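`O[CH-:2][NH+:6]=[CH2:8].C[CH2:1]C`

Two bonds have to be made and one broken in this case. C2-C1 forms, C8-H1 forms, and C1-H1 breaks. The whole change is written `O[CH-:2][NH+:6]=[CH2:8].C[CH2:1]C>>C[CH:1](C)[CH:2](O)[NH:6][CH3:8]`. One reactant is `O[CH-:2][NH+:6]=[CH2:8]`, a chain of three heavy atoms in which C2 carries a hydroxyl group and a formal negative charge, N6 carries a formal positive charge, and C8 is a terminal methylene carbon drawn with a double bond to N6. The other reactant is propane, `C[CH2:1]C`, whose secondary carbon C1 holds the hydrogen H1. In the product `C[CH:1](C)[CH:2](O)[NH:6][CH3:8]` the carbon C1 is attached to C2, and the former H1 sits on C8, which has become a methyl group on N6. The formal charges are gone. The reacting atoms C1, C2, N6, C8 and H1 close a ring of five atoms at the transition state.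

The drawn structures leave several things open. Where on the path does the transition state lie? How high is it? Does the hydrogen leave C1 as it arrives at C8, or are these separate events? And where does the new carbon-carbon bond stand at the top?

Two conventions are needed for what comes next. On energies, unless something else is named, an energy here is an electronic energy at B3LYP-D3(BJ)/def2-SVP in the gas phase, and a barrier is counted from the complex of the two partners. On bonding, the bond orders are of Wiberg's kind, in the IAO basis.

The path is followed from the reactant end. The place to look near the top of the climb is the hydrogen H1 between its two carbons, with the gap between C2 and C1 beside it. The calculation gives that at 26% of the stretch of the path in which the bonds change the electronic energy at B3LYP-D3(BJ)/def2-SVP in the gas phase is 27.7 kcal/mol above the complex of the two partners, with C2-C1 at 2.58 Å (bond order 0.24), C8-H1 at 1.43 Å (0.44), C1-H1 at 1.38 Å (0.51).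

The location of the saddle point is the next question, and the calculation places it directly: the transition state lies at 27% of the stretch of the path in which the bonds change. In terms of bonding, judged by how far the bond changes have come, the transition state is central. For its height the calculation gives a 28.0 kcal/mol barrier in electronic energy above the complex of the two partners at B3LYP-D3(BJ)/def2-SVP in the gas phase. A single-point energy on the same geometry gives a 28.9 kcal/mol barrier in electronic energy above the complex of the two partners at ωB97M-V/def2-TZVP//B3LYP-D3(BJ)/def2-SVP in the gas phase.

What of the two bonds to hydrogen? The calculation finds that along the path C8-H1 and C1-H1 change together. As for the two new bonds at the saddle point, C8-H1 is further along than C2-C1 at the transition state. On the overall course, along the path the bonds change in one stage.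

What remains to be inspected lies at the product end of the stretch. There the points of interest are the distance between C2 and C1, the position of H1 relative to its former carbon, and the energy relative to the starting complex. According to the calculation, at 96% of the stretch of the path in which the bonds change the electronic energy at B3LYP-D3(BJ)/def2-SVP in the gas phase is -17.8 kcal/mol above the complex of the two partners, with C2-C1 at 1.94 Å (bond order 0.81), C8-H1 at 1.10 Å (0.94), C1-H1 at 2.45 Å (0.01).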